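What number should I quote as the barrier when this azide meets this alkyne?

Look at the drawing first: `COC[N:4]=[N+:1]=[N-:9].Clc1ccc([C:6]#[CH:8])cc1>>COC[n:4]1[n:1][n:9][c:6](-c2ccc(Cl)cc2)[cH:8]1`. N4 carries the methoxymethyl group, N1 stands in the middle of the azide, and N9 is its free end. On the alkyne, C6 carries the para-chlorophenyl ring, and C8 is the terminal carbon with its hydrogen. Two bonds form, N4-C8 and N9-C6. The product holds a five-membered ring. The step drawn here, read from left to right, is a 1,3-dipolar cycloaddition of an azide to an alkyne.

From these structures, the forecaster judged neither partner to be strongly activated. It expected the bending of the azide at N1 and of the alkyne at both carbons to be the main cost of reaching the saddle point. It reasoned that aryl conjugation would bring the barrier a little below that of a bare alkyne with a plain azide. The forecaster reasoned that turning a high-energy dipole and a triple bond into a heterocycle with two new sigma bonds would make the step strongly downhill.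

We start from one convention, the setting, unless another is named: electronic energy, ωB97M-V/def2-TZVP//B3LYP-D3(BJ)/def2-SVP, the gas phase, with a barrier measured from the separated molecules. The calculation finds a 19.9 kcal/mol barrier at ωB97M-V/def2-TZVP//B3LYP-D3(BJ)/def2-SVP in the gas phase, in electronic energy, above the separated molecules. As to the climb, the blind forecast of 25.0 kcal/mol for the barrier in electronic energy above the separated molecules at ωB97M-V/def2-TZVP//B3LYP-D3(BJ)/def2-SVP in the gas phase proved 5.1 kcal/mol too high.

Now take the kinds of energy in turn. Next to that bare value stands a 20.5 kcal/mol barrier at ωB97M-V/def2-TZVP//B3LYP-D3(BJ)/def2-SVP in the gas phase, in electronic energy with zero-point energy, above the separated molecules. Enthalpy comes in with a 20.2 kcal/mol barrier at ωB97M-V/def2-TZVP//B3LYP-D3(BJ)/def2-SVP in the gas phase, in enthalpy, above the separated molecules. Free energy then enters with a 32.3 kcal/mol barrier at ωB97M-V/def2-TZVP//B3LYP-D3(BJ)/def2-SVP in the gas phase, in free energy (harmonic, 1 atm), above the separated molecules.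

The treatment of low modes after Grimme gives each vibration an entropy between that of a harmonic oscillator and that of a free rotor, closer to the rotor the softer the vibration, while zero-point energy and enthalpy stay harmonic. Applied to the same saddle point, that treatment yields a 33.6 kcal/mol barrier at ωB97M-V/def2-TZVP//B3LYP-D3(BJ)/def2-SVP in the gas phase, in free energy (low modes after Grimme, 1 atm), above the separated molecules. A change of standard state gives a 30.4 kcal/mol barrier at ωB97M-V/def2-TZVP//B3LYP-D3(BJ)/def2-SVP in the gas phase, in free energy (harmonic, 1 M), above the separated molecules. With the low modes treated after Grimme once again, the value is a 31.7 kcal/mol barrier at ωB97M-V/def2-TZVP//B3LYP-D3(BJ)/def2-SVP in the gas phase, in free energy (low modes after Grimme, 1 M), above the separated molecules.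

Up to here the count began at the separated molecules, but you may also begin where the two partners have already met. Counted from that complex, the calculation gives a 23.7 kcal/mol barrier at ωB97M-V/def2-TZVP//B3LYP-D3(BJ)/def2-SVP in the gas phase, in electronic energy, above the complex of the two partners. The same starting point also carries a 26.4 kcal/mol barrier at ωB97M-V/def2-TZVP//B3LYP-D3(BJ)/def2-SVP in the gas phase, in free energy (harmonic, 1 M), above the complex of the two partners.

Where does the step lead? The path spans a -69.5 kcal/mol reaction energy at ωB97M-V/def2-TZVP//B3LYP-D3(BJ)/def2-SVP in the gas phase, in electronic energy, between the minima at the two ends of the path. The step also carries a -67.9 kcal/mol reaction energy at B3LYP-D3(BJ)/def2-SVP in the gas phase, in electronic energy, between the minima at the two ends of the path. Its two sides show a -75.2 kcal/mol reaction energy at ωB97M-V/def2-TZVP//B3LYP-D3(BJ)/def2-SVP in the gas phase, in electronic energy, between the separate, relaxed molecules of the two sides. The blind forecast of -62.0 kcal/mol for the reaction energy in electronic energy between the separate, relaxed molecules of the two sides at ωB97M-V/def2-TZVP//B3LYP-D3(BJ)/def2-SVP in the gas phase proved 13.2 kcal/mol too high.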